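Start with what sits on the reacting atoms of `COC(=O)c1ccc(/[CH:6]=[CH:2]/[CH2:5][O:1][CH:9]=[CH2:4])cc1`. C6 is an alkene carbon carrying a benzene ring, and para to C6 on that ring stands a methyl ester group. Besides the ring, C6 has one hydrogen. Its alkene partner C2 also has one hydrogen and is joined to C5, a methylene carbon, and that alkene is drawn trans. C5 is bonded to the ether oxygen O1. On the other side of O1 sits a plain vinyl group: C9, with one hydrogen, is bonded to O1, and C4 is its methylene end. Hydrogen is the sole substituent on C5, C9 and C4. Read along the chain, the six reacting atoms run C4, C9, O1, C5, C2, C6, with an alkene at each end and the oxygen in the interior. The ring is the one group attached directly to this chain, and the ester group stands one ring away from it.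

In the reaction the two ends of the chain join: a new bond C4-C6 forms and O1-C5 breaks. C9-O1 rises to a double bond. C5-C2 rises to a double bond. C4-C9 drops to a single bond. C2-C6 drops to a single bond. Reactant and product hold the same atoms, so one molecule is simply reshuffling its own skeleton.

The product is `COC(=O)c1ccc([C@@H:6]([CH2:4][CH:9]=[O:1])[CH:2]=[CH2:5])cc1`. The ether is gone: O1 is now the oxygen of an aldehyde at C9, and C9 hangs on the methylene carbon C4. C5 and C2 make up a new vinyl group, with C5 as its methylene end. C6 now holds four different groups: a hydrogen, the ring, C4 and C2, and it is drawn as a single stereocentre. The ring stays on C6, and the methyl ester stays para to C6, untouched.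

As drawn, this reaction is a Claisen-type [3,3]-sigmatropic rearrangement of an allyl vinyl or allyl aryl ether, sulfide or amine; a card of that class is counted over 54 such reactions that we have computed ourselves, each with a path that joins its two ends; all of them are computed here along the path that passes through a boat-shaped saddle point, start from a 6-substituted allyl vinyl ether, and vary in the (E) group on the end carbon of the allyl part. At ωB97M-V/def2-TZVP//B3LYP-D3(BJ)/def2-SVP in the gas phase, all energies are electronic; a barrier counts from the minimum at the reactant end of the path. On the card the middle eight tenths of the barriers run from 35.6 kcal/mol to 38.0 kcal/mol, around a median of 37.1 kcal/mol. Tried on its own members, each left out in turn, the median of the others misses the calculated barrier by 0.7 kcal/mol on the mean; 93% of these estimates lie within two kcal/mol. The card's estimate for this reaction, made without it, comes to 37.1 kcal/mol. Its calculated barrier is 37.2 kcal/mol. That lies inside the span of the card's middle eight tenths. At 0.1 kcal/mol too low, the estimate's miss is smaller than the card's mean error of 0.7 kcal/mol. At the saddle point, for C4-C6 eight of ten of the card's reactions have 2.40 Å to 2.48 Å, the card estimates 2.45 Å, and the calculation gives 2.47 Å; for O1-C5 eight of ten of the card's reactions have 1.98 Å to 2.08 Å, the card estimates 2.03 Å, and the calculation gives 2.05 Å. As judged by how far its bonds have changed, the saddle point is central.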